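`CC[N+:5](=[CH2:2])[O-:3].FC[C:7]#[CH:8]>>CC[N:5]1[CH2:2][CH:8]=[C:7](CF)[O:3]1`

`COC(=O)C[N+:5](=[CH2:2])[O-:3].FC[C:7]#[CH:8]>>COC(=O)C[N:5]1[CH2:2][CH:8]=[C:7](CF)[O:3]1`

Read from left to right, both reactions drawn here are of one class: each is a 1,3-dipolar cycloaddition of a nitrone to an alkyne.

One change separates the two structures: the group on N5. The ethyl member has an ethyl group there; the (methoxycarbonyl)methyl member has a methylene carbon bonded to N5 and to the carbonyl carbon of a methyl ester. In each nitrone, C2 is a methylene end double-bonded to N5, N5 carries the formal positive charge, and O3 carries the formal negative charge. The partner in both reactions is one terminal alkyne: C8 bears the hydrogen, and C7 bears the fluoromethyl group. Two bonds form, C2-C8 and O3-C7, and no bond breaks in the drawing. C2-N5 drops to a single bond. C8-C7, triple in the alkyne, is a double bond in the product. The changed group sits on N5, an atom that gains no bond and loses none. N5 stands next to both C2 and O3, the two nitrone atoms that take on new bonds. Each product is a neutral five-membered ring running N5, C2, C8, C7, O3 and back to N5. Its one ring double bond is C8-C7, the fluoromethyl group stays on C7, and the group from the nitrone stays on N5.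

The energies at both levels rest on the geometries optimised at B3LYP-D3(BJ)/def2-SVP; the numbers compared are electronic energies in the gas phase; which barrier is the lower is said only for gaps over 1.0 kcal/mol; the two barriers have the same kind of zero: the separated molecules.

At M06-2X/def2-TZVP the calculation gives 10.8 kcal/mol for the ethyl member and 8.0 kcal/mol for the (methoxycarbonyl)methyl member, a gap of 2.8 kcal/mol with the (methoxycarbonyl)methyl member as the lower.

The ethyl member's barrier stands at 10.0 kcal/mol and the (methoxycarbonyl)methyl member's at 7.5 kcal/mol at ωB97M-V/def2-TZVP: the (methoxycarbonyl)methyl member has the lower barrier, by 2.5 kcal/mol.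

Going from M06-2X/def2-TZVP to ωB97M-V/def2-TZVP, the barrier of the ethyl member moves by -0.8 kcal/mol, that of the (methoxycarbonyl)methyl member by -0.5 kcal/mol: the gap (the (methoxycarbonyl)methyl member's barrier less the ethyl member's) goes from -2.8 kcal/mol to -2.5 kcal/mol and so moves by 0.3 kcal/mol.

Across 292 counted pairs of 296 reactions in this class, a barrier's move has a median size of 1.2 kcal/mol, a gap's move one of 0.2 kcal/mol, and eight of ten gaps move by no more than 0.3 kcal/mol; of the 196 pairs whose gap is called at M06-2X/def2-TZVP, the order at ωB97M-V/def2-TZVP is the same in 182, the reverse in none and too close to call in 14; the count takes in this pair too.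

If a further pair of this class is in question, the gap at ωB97M-V/def2-TZVP is usually found within 0.3 kcal/mol of the gap at M06-2X/def2-TZVP; against a gap's 0.2 kcal/mol, a barrier's own median move is 1.2 kcal/mol: twice as much or more; what is counted is what the change of level does to a pair's gap, not the error of either level.

This pair's own move of the gap, 0.3 kcal/mol, lies within the 0.3 kcal/mol that covers eight cases of ten; the order of the two holds, with the (methoxycarbonyl)methyl member the lower at M06-2X/def2-TZVP as at ωB97M-V/def2-TZVP.

How often such an estimate holds was counted on some computed cases of the class; for further cases it may hold less often.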